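In `C[C:4]#[N+:2][CH2-:1]`, the methylene end C1 bears the formal negative charge and is bound to N2, which bears the formal positive charge; N2 is triple-bonded to C4, and C4 carries a methyl group. In `C[C:6]#[C:5]c1cccnc1`, C6 carries a methyl group and C5 a pyridyl ring, with a triple bond between them. Drawn in full, the reaction is `C[C:4]#[N+:2][CH2-:1].C[C:6]#[C:5]c1cccnc1>>C[C:4]1=[N:2][CH2:1][C:5](c2cccnc2)=[C:6]1C`. As drawn, from left to right, this step is a 1,3-dipolar cycloaddition of a nitrile ylide to an alkyne. Two bonds form, C4-C6 and C1-C5, and C6-C5 drops to a double bond, as does N2-C4. The product holds a five-membered ring.

The forecaster reasoned that the ylide would be a strongly nucleophilic dipole with its largest orbital coefficient on C1, a placement that is probably mistaken, since such an ylide usually has its largest HOMO coefficient on the nitrile carbon, C4. It reasoned that the pyridyl ring would activate the alkyne moderately and, mistakenly, that the ring would enlarge the coefficient on C5; such a ring puts the larger coefficient on the far carbon, C6. It expected the internal alkyne to be less accessible than a terminal one, and it judged that this would keep the barrier from vanishing. The forecaster reasoned that two strong carbon-carbon bonds would replace one alkyne pi bond and the weak pi bonding of the ylide. It concluded that the step should run downhill.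

What follows is electronic energy at ωB97M-V/def2-TZVP on geometries from B3LYP-D3(BJ)/def2-SVP in the gas phase wherever nothing else is named, with each barrier counted from the separated molecules. The calculation finds a barrier of 9.4 kcal/mol in electronic energy above the separated molecules at ωB97M-V/def2-TZVP//B3LYP-D3(BJ)/def2-SVP in the gas phase. Now the height of the climb: the blind forecast of 9.0 kcal/mol for the barrier in electronic energy above the separated molecules at ωB97M-V/def2-TZVP//B3LYP-D3(BJ)/def2-SVP in the gas phase was 0.4 kcal/mol too low, which counts as a hit.

The same saddle point can be quoted in other kinds of energy. With zero-point energy included, the step shows a barrier of 10.2 kcal/mol in electronic energy with zero-point energy above the separated molecules at ωB97M-V/def2-TZVP//B3LYP-D3(BJ)/def2-SVP in the gas phase. The enthalpy of activation is the enthalpy of the saddle point minus that of the separated molecules, which carries zero-point and thermal energy on top of the electronic term. That quantity appears here as a barrier of 9.9 kcal/mol in enthalpy above the separated molecules at ωB97M-V/def2-TZVP//B3LYP-D3(BJ)/def2-SVP in the gas phase. The next kind of energy brings a barrier of 22.9 kcal/mol in free energy (harmonic, 1 atm) above the separated molecules at ωB97M-V/def2-TZVP//B3LYP-D3(BJ)/def2-SVP in the gas phase. A separate treatment of the low modes gives a barrier of 23.3 kcal/mol in free energy (low modes after Grimme, 1 atm) above the separated molecules at ωB97M-V/def2-TZVP//B3LYP-D3(BJ)/def2-SVP in the gas phase. The other standard state brings a barrier of 21.0 kcal/mol in free energy (harmonic, 1 M) above the separated molecules at ωB97M-V/def2-TZVP//B3LYP-D3(BJ)/def2-SVP in the gas phase, and with the low modes treated apart, a barrier of 21.4 kcal/mol in free energy (low modes after Grimme, 1 M) above the separated molecules at ωB97M-V/def2-TZVP//B3LYP-D3(BJ)/def2-SVP in the gas phase.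

Electronic energy can also be compared across levels of theory. Keeping the structures of the saddle point and of the minima on both sides as B3LYP-D3(BJ)/def2-SVP gave them, the barrier in electronic energy above the separated molecules in the gas phase is 6.1 kcal/mol at B3LYP-D3(BJ)/def2-SVP, 8.4 kcal/mol at M06-2X/6-311+G(d,p), 8.5 kcal/mol at ωB97X-D/def2-SVP and 9.4 kcal/mol at ωB97M-V/def2-TZVP. Against the geometry's own level, going from B3LYP-D3(BJ)/def2-SVP to M06-2X/6-311+G(d,p)//B3LYP-D3(BJ)/def2-SVP, in electronic energy in the gas phase, raises the barrier, counted from the separated molecules, by 2.3 kcal/mol. On the same reference, going from B3LYP-D3(BJ)/def2-SVP to ωB97X-D/def2-SVP//B3LYP-D3(BJ)/def2-SVP, in electronic energy in the gas phase, raises the barrier, counted from the separated molecules, by 2.4 kcal/mol.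

The path ends with a -90.7 kcal/mol reaction energy in electronic energy between the minima at the two ends of the path at ωB97M-V/def2-TZVP//B3LYP-D3(BJ)/def2-SVP in the gas phase. The same path carries a -85.1 kcal/mol reaction energy in electronic energy between the minima at the two ends of the path at B3LYP-D3(BJ)/def2-SVP in the gas phase. The separate molecules give a -95.1 kcal/mol reaction energy in electronic energy between the separate, relaxed molecules of the two sides at ωB97M-V/def2-TZVP//B3LYP-D3(BJ)/def2-SVP in the gas phase. The blind forecast of -75.0 kcal/mol for the reaction energy in electronic energy between the separate, relaxed molecules of the two sides at ωB97M-V/def2-TZVP//B3LYP-D3(BJ)/def2-SVP in the gas phase was 20.1 kcal/mol too high.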